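Note to self, reading `C[CH2:9][CH2:8][C:4](C)(N)[N:5]=O>>C[C:4](N)=[CH2:8].C[CH2:9][N:5]=O` as drawn: C4 bears four non-hydrogen groups, namely a methyl group, an amino group, the nitroso nitrogen N5 and the chain carbon C8. N5 has a double bond to oxygen and a single bond to C4. C8 is a methylene carbon joined to C4 and to C9, and C9 is a second methylene carbon, capped by a methyl group. In this step, as in every member of its class, a carbon-nitrogen bond forms, a carbon-carbon bond breaks, a carbon-nitrogen bond breaks and a carbon-carbon single bond becomes a double bond; the members are steps that start from one molecule, all from two public data sets and recomputed here. The sorting looks at the changing bonds and at which of them share an atom, at nothing beyond in the molecule; the members hold up to 10 non-hydrogen atoms. Here the starting material is one open-chain molecule and the product side has two molecules. The new bond is C9-N5, between the methylene carbon C9 and the nitroso nitrogen. C8-C9 breaks, separating the two methylene carbons, and C4-N5 breaks, taking the nitroso nitrogen off C4. C4-C8 rises to a double bond. All four changing bonds run among C4, C8, C9 and N5, and at the saddle point these reacting atoms form a ring of four atoms. New on the product side: in `[CH2:8]=[C:4](C)N` C4 bears a double bond to C8, a methylene end, next to its methyl and amino groups; in `C[CH2:9][N:5]=O` N5 bears C9, the carbon of an ethyl group, in place of C4. On geometries from B3LYP-D3(BJ)/def2-SVP throughout: electronic energies in the gas phase, with barriers from the minimum at the reactant end of the path. Between M06-2X/def2-TZVP and ωB97M-V/def2-TZVP this step's barrier moves by +0.3 kcal/mol: from 72.9 kcal/mol to 73.2 kcal/mol. For that change the class's median is +0.1 kcal/mol over 419 steps computed alike; eight of ten lie between -1.2 kcal/mol and +1.2 kcal/mol; this step lies inside that span. A small median move, +0.1 kcal/mol: the allowance is what to mind; the barrier at ωB97M-V/def2-TZVP of a next step computed alike is estimated by its barrier at M06-2X/def2-TZVP with the class's median added, give or take 1.3 kcal/mol: in the class itself that held for eight of ten or more of the steps. For this step the sum of 72.9 kcal/mol and the median is 73.0 kcal/mol; the barrier at ωB97M-V/def2-TZVP is 73.2 kcal/mol, 0.2 kcal/mol away, within the allowance; without the median the distance is 0.3 kcal/mol. This step belongs to the 419 steps counted.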